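`c1[c:4]([NH:3][C:5]([C:6](C)(C)c2c(N)cccc2)=[O:1])cc2c(cccc2)n1`

The groups next to C5-N3 are where your question about this amide's turn begins: `c1[c:4]([NH:3][C:5]([C:6](C)(C)c2c(N)cccc2)=[O:1])cc2c(cccc2)n1`. C5 carries the carbonyl oxygen O1 and the quaternary carbon C6, which holds methyl groups and a benzene ring with an amino group on the carbon beside the attachment. N3 carries H3 and C4, a ring carbon of the quinoline. No bond forms or breaks: this is a rotation around the carbon-nitrogen bond of an N-aryl amide. The side of O1 is held by C4 at the start and by H3 at the end. The origin of energies and geometries is OrbMol v2, a neural network potential.

A forecaster worked blind, with the kind of step, the drawing and a short note on the start, and no number. The forecaster took C5-N3 to hold partial double-bond character, with the lone pair on N3 spilling into the carbonyl, and read the start as the usual, favoured form, with H3 facing C6. At the end the quinoline ring had to face C6 with its methyl groups and aminophenyl ring, and that crowding argued for a clearly uphill step, though the forecaster let the ring twist out of the amide plane and perhaps stack on the aminophenyl ring to win part of it back. A hydrogen bond from the amino group to O1 was available in both forms and was taken to cancel. The barrier was judged as the cost of breaking the overlap between that lone pair and the carbonyl, reduced below a simple alkyl amide because the aryl group on N3 already competed for the pair and the crowded C6 strained the start, with a small increase if a hydrogen bond to O1 weakened at the transition state. Once the pair stopped donating, the forecaster reasoned, the axis had to stretch toward a single-bond length.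

Here is what the calculation found. Values are gas-phase electronic energy, measured from the starting minimum. The turn takes a climb of 15.5 kcal/mol to the saddle point. The path was traced from one starting conformer. For the barrier the forecast came to 16.0 kcal/mol, 0.5 kcal/mol too high. The end lies 4.5 kcal/mol above the start, which leaves a return barrier of 11.0 kcal/mol. The forecast of 4.5 kcal/mol for end minus start met the computed value. OrbMol v2 mimics ωB97M-V/def2-TZVPD. Now read the geometry along the path. C5-N3 runs from 1.37 Å through 1.45 Å at the saddle point to 1.38 Å. The guess for the axis at the saddle point, 1.44 Å, turned out 0.01 Å too short. C5-O1 moves from 1.22 Å through 1.20 Å in the transition state to 1.22 Å. At the start C5-C6 is 1.54 Å, at the saddle point 1.52 Å, at the end 1.54 Å. N3-C4 turns as well on the way. The torsion angle O1-C5-N3-H3 reads 70° in the transition state, against about -170° at the start and about -5° at the end. The dihedral angle O1-C5-N3-C4 is about -5° at the start, -52° at the transition state and about -155° at the end. At the transition state C4 and H3 straddle the carbonyl plane and lean toward O1. The sum of the three bond angles at N3 reads about 330° at the transition state, against 358° at the start and 353° at the end. Only one of the two paths over the top was followed.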